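`C[C:9](=[CH2:6])[C:1](F)=[CH2:7].C[CH:3]=[O:2]`

Two bonds have to be made: C6-C3 forms and C7-O2 forms. They join the two methylene ends of the diene `[CH2:6]=[C:9](C)[C:1](=[CH2:7])F` to the carbonyl carbon and the oxygen of `C[CH:3]=[O:2]`. In the drawn product `C[C:9]1=[C:1](F)[CH2:7][O:2][C@H:3](C)[CH2:6]1` C6-C9 drops to a single bond, C1-C7 drops to a single bond, C3-O2 drops to a single bond, and C9-C1 rises to a double bond. At the transition state the reacting atoms form a ring of six atoms, in the exo shape.

How high is the saddle point, and what exactly does that height refer to? One convention comes ahead of any number: what follows is electronic energy at ωB97M-V/def2-TZVP on geometries from B3LYP-D3(BJ)/def2-SVP in the gas phase wherever nothing else is named, with each barrier counted from the separated molecules. For the bare climb the calculation finds a barrier of 29.9 kcal/mol in electronic energy above the separated molecules at ωB97M-V/def2-TZVP//B3LYP-D3(BJ)/def2-SVP in the gas phase.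

What does the vibrational ground state do to this figure? Once it is counted, the result is a barrier of 31.7 kcal/mol in electronic energy with zero-point energy above the separated molecules at ωB97M-V/def2-TZVP//B3LYP-D3(BJ)/def2-SVP in the gas phase.

And the thermal terms? The saddle point then stands at a barrier of 30.9 kcal/mol in enthalpy above the separated molecules at ωB97M-V/def2-TZVP//B3LYP-D3(BJ)/def2-SVP in the gas phase.

How high is the same saddle point once two molecules are counted as becoming one? The computed answer is a barrier of 44.1 kcal/mol in free energy (harmonic, 1 atm) above the separated molecules at ωB97M-V/def2-TZVP//B3LYP-D3(BJ)/def2-SVP in the gas phase.

That value treats every vibration as a harmonic oscillator. The treatment after Grimme places the entropy of each vibration between that of a harmonic oscillator and that of a free rotor, closer to the rotor the softer the vibration is, while zero-point energy and enthalpy stay harmonic. With it, the optimised structures yield a barrier of 44.5 kcal/mol in free energy (low modes after Grimme, 1 atm) above the separated molecules at ωB97M-V/def2-TZVP//B3LYP-D3(BJ)/def2-SVP in the gas phase.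

Which standard state is meant? Keeping the same handling of the soft vibrations and changing the reference concentration leads to a barrier of 42.6 kcal/mol in free energy (low modes after Grimme, 1 M) above the separated molecules at ωB97M-V/def2-TZVP//B3LYP-D3(BJ)/def2-SVP in the gas phase.

One question remains: from where is the count started? The two partners can meet in a complex ahead of the saddle point, and that complex is a starting point of its own. Taken from there, the climb comes out as a barrier of 31.5 kcal/mol in electronic energy above the complex of the two partners at ωB97M-V/def2-TZVP//B3LYP-D3(BJ)/def2-SVP in the gas phase.

How does the free energy look from this second zero? Here the calculation has a barrier of 34.9 kcal/mol in free energy (low modes after Grimme, 1 M) above the complex of the two partners at ωB97M-V/def2-TZVP//B3LYP-D3(BJ)/def2-SVP in the gas phase.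

How far apart do the two zeros lie at the level of the geometries? There, counted from the complex of the two partners the barrier in electronic energy at B3LYP-D3(BJ)/def2-SVP in the gas phase is 2.9 kcal/mol higher than counted from the separated molecules. Keep basis-set superposition in mind: with a double-zeta basis, partners that sit close use each other's basis functions, so the complex and the saddle point both come out a few kcal/mol too low relative to the separated molecules.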